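`CCC(=O)[C@H:1]1[CH2:5][C:2](C(F)(F)F)=[N:6]1>>CCC(=O)/[CH:1]=[N:6]/[C:2](C(F)(F)F)=[CH2:5]`

`Fc1c(F)c(F)c([C@@H:1]2[CH2:5][C:2](C(F)(F)F)=[N:6]2)c(F)c1F>>Fc1c(F)c(F)c(/[CH:1]=[N:6]/[C:2](C(F)(F)F)=[CH2:5])c(F)c1F`

The two reactions shown share their class: either one, taken from left to right as drawn, is a four-electron ring opening of a 1-azetine.

Same skeleton on both left-hand sides, which is where these notes start: a four-membered ring of three carbons and one nitrogen. Ring order: C1, C5, C2, N6. C5 is a methylene carbon, C2 carries the trifluoromethyl group and a double bond to N6, and C1 carries one hydrogen plus the group that varies. Both right-hand sides are open chains, with the atoms in the order C5, C2, N6, C1.

Bond changes, the same for the propanoyl member and the pentafluorophenyl member: C5-C1 breaks, and that is the bond that opens the ring. C2-N6 drops to a single bond. C5-C2 rises to a double bond, and N6-C1 rises to a double bond.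

The one thing changed between the members is the group on C1. In the propanoyl member it is a propanoyl group, joined to C1 by its carbonyl carbon. In the pentafluorophenyl member it is a pentafluorophenyl group, joined to C1 by a ring carbon. On each side of each reaction, the group sits directly on an atom whose bonds change: on the left, C1 is the ring carbon at one end of the C5-C1 bond; on the right, C1 is the carbon end of the N6-C1 double bond.

Neither the kind of energy nor the level changes: each number is an electronic reaction energy at B3LYP-D3(BJ)/def2-SVP; reactants and products keep their gas-phase structures, and the solvent model is applied to these in a single-point calculation; which member has the lower, that is the more negative, reaction energy is said only for differences above 1.0 kcal/mol; for both members the reaction energy is taken between the reactant and the product, each at its lowest located minimum, right-hand side less left-hand side.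

For the reaction energy in the gas phase the calculation returns -10.0 kcal/mol for the propanoyl member and -11.2 kcal/mol for the pentafluorophenyl member: the pentafluorophenyl member is lower in reaction energy by 1.2 kcal/mol.

In a conductor-like polarizable continuum model of acetonitrile the propanoyl member shows a reaction energy of -8.6 kcal/mol, the pentafluorophenyl member one of -9.6 kcal/mol, 1.0 kcal/mol from each other: no lower member is named.

The difference, the pentafluorophenyl member's reaction energy less the propanoyl member's, is what a formal exchange would cost or give: the pentafluorophenyl member's reaction forwards together with the propanoyl member's backwards.

From the gas phase to the conductor-like model of acetonitrile, +1.4 kcal/mol is the shift of the propanoyl member's reaction energy and +1.6 kcal/mol that of the pentafluorophenyl member's; that takes the difference from -1.2 kcal/mol to -1.0 kcal/mol: a change of 0.2 kcal/mol.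

From 264 reactions of this class 313 pairs were formed and counted: by size, reaction energies shift by 0.9 kcal/mol in the median and differences change by 0.4 kcal/mol; eight in ten differences change by no more than 0.8 kcal/mol; a lower member can be named in the gas phase in 232 pairs: in the conductor-like model of acetonitrile the same member is lower in 218, the other in none, and the call is too close in 14; this pair is part of that count.

Looking ahead to the next pair of this class, estimate the difference in the conductor-like model of acetonitrile by the one in the gas phase; eight times out of ten the two lie within 0.8 kcal/mol; of the 232 ranked pairs the ranking survives in 218; single reaction energies are shifted at least twice as much, 0.9 kcal/mol against 0.4 kcal/mol in the median; the accuracy of the continuum model is not what these counts test.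

Carried over unchanged, this pair's difference would be off by 0.2 kcal/mol, within the 0.8 kcal/mol allowed; the ranking that can be given in the gas phase, with the pentafluorophenyl member lower, is too close to call in the conductor-like model of acetonitrile.

How often such an estimate holds was counted on some computed cases of the class; for further cases it may hold less often.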